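What changes in this molecule between its two sides, and which groups stand at the atoms that react?

Start with the drawing: `CC(=O)N(C)[C:1](=[CH2:7])[CH2:2][N+:6](C)(C)[O-:9]>>CC(=O)N(C)[C:1]([CH2:7][O:9][N:6](C)C)=[CH2:2]`. As drawn, from left to right, this step is a [2,3]-Meisenheimer rearrangement of an allylic amine oxide.

On the left, C1 is the middle carbon of the allyl unit, and it carries an amide nitrogen with a methyl group and an acetyl group on it. C7 is a methylene end, joined to C1 by the double bond of the reactant. C2 is a methylene as well, joined by single bonds to C1 and to N6. N6 carries two methyl groups and O9, with a formal positive charge on N6 and a formal negative charge on O9.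

On the right stands a neutral hydroxylamine derivative with no formal charges. The new bond is C7-O9, and C2-N6 is lost. C1-C2 rises to a double bond, and C7-C1 drops to a single bond. C2 is the methylene end of the product, with the amide nitrogen on its partner C1. C7 is a methylene between C1 and O9, and O9 links C7 to N6, which has three single bonds.

The two levels differ in how the energy is computed, not in the structures: the geometries are those of B3LYP-D3(BJ)/def2-SVP; all energies are electronic energies in the gas phase; each reaction energy is taken between the reactant and the product, each at its lowest located minimum. For this step the calculation gives a reaction energy of -13.4 kcal/mol at B3LYP-D3(BJ)/def2-SVP and of -10.8 kcal/mol at B3LYP-D3(BJ)/def2-TZVP, a shift of +2.6 kcal/mol. Among the 91 steps counted for this class, shifts run from +2.6 kcal/mol to +4.5 kcal/mol in eight cases of ten, with a median of +3.5 kcal/mol; among those counted, this step lies at the lower end of that span. For a further step of this class, its reaction energy at B3LYP-D3(BJ)/def2-SVP plus 3.5 kcal/mol stands for the one at B3LYP-D3(BJ)/def2-TZVP, allowing 1.0 kcal/mol (how far that span reaches from its median); the margin is on the shift between the two levels alone, not on how accurate either level is. Worked on this step, -13.4 kcal/mol plus 3.5 kcal/mol makes -9.9 kcal/mol; at B3LYP-D3(BJ)/def2-TZVP the calculation gives -10.8 kcal/mol; the difference, 0.9 kcal/mol, is inside the margin; the rule aside, 2.6 kcal/mol separates the value at B3LYP-D3(BJ)/def2-SVP from the value at B3LYP-D3(BJ)/def2-TZVP.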